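Which groups sit on the reacting atoms, and what do they allow one to claim? The reaction as drawn is `COC(=O)C[N+:4](=[CH2:3])[O-:6].c1csc([C:9]#[CH:2])c1>>COC(=O)C[N:4]1[CH2:3][CH:2]=[C:9](c2cccs2)[O:6]1`. On one partner, C3 is a bare methylene end bonded to N4. N4 carries the formal positive charge and a methylene linked to the methyl ester group, and O6 carries the formal negative charge. On the other partner, C2 is the alkyne carbon with one hydrogen, and C9 bears the thiophene ring.

As drawn, from left to right, this step is a 1,3-dipolar cycloaddition of a nitrone to an alkyne.

The drawing fixes the connections: the C3-C2 bond forms, the O6-C9 bond forms, C2-C9 drops from a triple to a double bond, and C3-N4 drops to a single bond. The product holds a five-membered ring of N4, C3, C2, C9 and O6. The drawing alone gives no height for the pass, so what could be argued from it? The forecaster reasoned that a nitrone with nothing on C3 should be among the more reactive of its kind. It thought that the ester group would pull only mildly through its one carbon. The forecaster reasoned that the linear alkyne would have to bend on the way up, at some cost in energy. The forecaster expected a barrier lower than that of a nitrone with an aryl group on its carbon. For the far end of the path, the forecaster reasoned that two pi bonds would give way to two single bonds. It reasoned that enol ether conjugation would partly repay the lost conjugation between alkyne and thiophene. The forecaster expected a strongly exothermic reaction energy.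

What do those arguments need? They need a defined quantity. What follows is electronic energy at ωB97M-V/def2-TZVP on geometries from B3LYP-D3(BJ)/def2-SVP in the gas phase, with each barrier counted from the separated molecules, wherever nothing else is named.

The calculation finds an 8.7 kcal/mol barrier above the separated molecules, in electronic energy at ωB97M-V/def2-TZVP//B3LYP-D3(BJ)/def2-SVP in the gas phase. On the height of this pass: the blind forecast of 15.0 kcal/mol for the barrier in electronic energy above the separated molecules at ωB97M-V/def2-TZVP//B3LYP-D3(BJ)/def2-SVP in the gas phase proved 6.3 kcal/mol too high.

Is that bare number the one to trust? With zero-point energy, the climb stands at a 9.9 kcal/mol barrier above the separated molecules, in electronic energy with zero-point energy at ωB97M-V/def2-TZVP//B3LYP-D3(BJ)/def2-SVP in the gas phase. Enthalpy comes next, with a 9.4 kcal/mol barrier above the separated molecules, in enthalpy at ωB97M-V/def2-TZVP//B3LYP-D3(BJ)/def2-SVP in the gas phase.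

The quantity that enters a rate expression also takes in the temperature times the entropy of activation.

What does it come to here? The harmonic treatment yields a 23.2 kcal/mol barrier above the separated molecules, in free energy (harmonic, 1 atm) at ωB97M-V/def2-TZVP//B3LYP-D3(BJ)/def2-SVP in the gas phase. Does the handling of low modes matter? With low modes after Grimme, the climb reads as a 24.0 kcal/mol barrier above the separated molecules, in free energy (low modes after Grimme, 1 atm) at ωB97M-V/def2-TZVP//B3LYP-D3(BJ)/def2-SVP in the gas phase. And the standard state? The harmonic treatment now yields a 21.3 kcal/mol barrier above the separated molecules, in free energy (harmonic, 1 M) at ωB97M-V/def2-TZVP//B3LYP-D3(BJ)/def2-SVP in the gas phase. The treatment after Grimme arrives at a 22.1 kcal/mol barrier above the separated molecules, in free energy (low modes after Grimme, 1 M) at ωB97M-V/def2-TZVP//B3LYP-D3(BJ)/def2-SVP in the gas phase.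

Where does the step lead? The path ends with a reaction energy that comes to -45.8 kcal/mol between the minima at the two ends of the path, in electronic energy at B3LYP-D3(BJ)/def2-SVP in the gas phase. The calculation reports a reaction energy that comes to -49.3 kcal/mol between the minima at the two ends of the path, in electronic energy at ωB97M-V/def2-TZVP//B3LYP-D3(BJ)/def2-SVP in the gas phase. The two sides show a reaction energy that comes to -55.6 kcal/mol between the separate, relaxed molecules of the two sides, in electronic energy at ωB97M-V/def2-TZVP//B3LYP-D3(BJ)/def2-SVP in the gas phase. The blind forecast of -40.0 kcal/mol for the reaction energy in electronic energy between the separate, relaxed molecules of the two sides at ωB97M-V/def2-TZVP//B3LYP-D3(BJ)/def2-SVP in the gas phase proved 15.6 kcal/mol too high.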